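The groups at the reacting atoms can be read from the reaction as drawn, `c1cc(C[S:7][O:3][CH2:2][C:5]#[CH:1])co1>>c1cc(C[S@:7]([CH:1]=[C:5]=[CH2:2])=[O:3])co1`: S7 carries a methylene group that leads to a furan ring, O3 carries the methylene carbon C2, and C2 is joined to the alkyne carbon C5, whose triple-bond partner C1 is a terminal carbon with one hydrogen. The step drawn here, read from left to right, is a [2,3]-sigmatropic rearrangement of a propargylic sulfenate to an allenyl sulfoxide.

In the reactant `[CH:1]#[C:5][CH2:2][O:3][S:7]Cc1ccoc1`, S7 has two single bonds, one to O3 and one to the methylene group on the furan ring. O3 is singly bonded on both sides, to S7 and to C2. The atoms S7, O3, C2, C5 and C1 make up an unbranched chain, with the triple bond at one end and the sulfur at the other. C2 bears two hydrogens, C1 bears one, and C5 bears none. The furan ring is attached to its methylene group through a beta carbon, and neither the ring nor that methylene group has a bond on the list of changes.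

One bond forms and one breaks: C1-S7 forms, joining the two ends of the chain, and C2-O3 breaks. Three further bonds change order. C5-C2 rises to a double bond, O3-S7 rises to a double bond, and C1-C5 drops from a triple to a double bond. At the saddle point the reacting atoms form a ring of five atoms.

What is new in the product `[CH2:2]=[C:5]=[CH:1][S@:7](=[O:3])Cc1ccoc1` is an allene unit running from C1 through C5 to C2, with C1 bearing S7 and one hydrogen and C2 a methylene end. S7 now bears O3, C1 and the methylene group, and it is drawn with a defined configuration.

On geometries from B3LYP-D3(BJ)/def2-SVP throughout: electronic energies in the gas phase, with barriers from the reactant at its lowest located minimum. From M06-2X/def2-TZVP to ωB97M-V/def2-TZVP this step's barrier goes from 25.1 kcal/mol to 23.5 kcal/mol: by -1.6 kcal/mol. Among the 65 steps of its class computed alike the median move is -1.8 kcal/mol; between -2.5 kcal/mol and -1.5 kcal/mol lie eight of ten: this step lies inside that span. What to allow for on a next step of this class computed alike: 0.7 kcal/mol around the barrier at M06-2X/def2-TZVP with the class's median added, as in eight of ten or more of these steps. For this step the sum is 23.3 kcal/mol and the barrier at ωB97M-V/def2-TZVP 23.5 kcal/mol: 0.2 kcal/mol apart, within the allowance; with nothing added the two barriers lie 1.6 kcal/mol apart; this step is itself among the 65 steps counted.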